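Reading the drawing for what sits at the reacting atoms: `C[C@@H](c1ccc(Cl)cc1)[CH:5]=[O+:7][BH-:1](C)C>>C[C@@H](c1ccc(Cl)cc1)[CH2:5][O:7][B:1](C)C`. As drawn, from left to right, this step is a hydride shift from boron to carbon in the Lewis adduct of a borane and a carbonyl compound.

In the reactant, B1 carries two methyl groups, H1 and O7, and it bears the formal negative charge. O7 bears the formal positive charge and is double-bonded to C5. C5 is an aldehyde carbon: it holds one hydrogen of its own and is joined to a stereogenic carbon, which bears a methyl group, a hydrogen and a para-chlorophenyl group. The two partners of the adduct are dimethylborane and this aldehyde. H1-C5 forms and B1-H1 breaks. C5-O7 drops to a single bond. In the product, C5 is a methylene carbon holding the former H1 and its own hydrogen. O7 is a neutral oxygen between C5 and B1, and B1 is a neutral, three-coordinate boron with its two methyl groups and O7. The product is a borinic ester.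

Every barrier here is an electronic energy at B3LYP-D3(BJ)/def2-SVP; a barrier is counted from the reactant at its lowest located minimum; the geometries are those optimised in the gas phase, and a solvent model enters by single-point energies on them. From a conductor-like polarizable continuum model of acetonitrile to the SMD (solvation model based on density) continuum model of acetonitrile this step's barrier goes from 15.4 kcal/mol to 16.1 kcal/mol, and the shift is +0.7 kcal/mol. Across the 257 steps counted in this class, the same change of model shifts the barrier by +0.6 kcal/mol in the median, and by +0.3 kcal/mol to +0.8 kcal/mol in eight of ten; this step, itself counted, lies within that span. If a further step of this class is in question, the estimate of the barrier in the SMD model of acetonitrile is the value in the conductor-like model of acetonitrile plus 0.6 kcal/mol, plus or minus 0.3 kcal/mol, the span's greatest distance from the median; that margin is on the change of model alone. With this step's own numbers the rule reads 15.4 kcal/mol plus 0.6 kcal/mol, or 16.0 kcal/mol, and the calculation in the SMD model of acetonitrile has 16.1 kcal/mol, so that 0.1 kcal/mol lies between the two, inside the margin; without the 0.6 kcal/mol of the rule the gap is 0.7 kcal/mol.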